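`c1ccc(O[C:3]2=[CH:2][CH2:5][S:8][CH:9]=[CH:6]2)cc1`

Look at the ring first. The ring you see has six members, and one of them is a sulfur. That sulfur is S8, and a phenoxy group sits on C3. You can pick out two ring double bonds, C3 to C2 and C6 to C9. On one side of S8 stands C5, the one saturated ring carbon, a methylene; on the other side stands C9, which carries a single hydrogen. Here is the step as drawn, to be read from left to right: `c1ccc(O[C:3]2=[CH:2][CH2:5][S:8][CH:9]=[CH:6]2)cc1>>c1ccc(O/[C:3](=[CH:6]/[CH:9]=[S:8])[CH:2]=[CH2:5])cc1`. On the right, C5 is a terminal methylene and S8 is a thiocarbonyl sulfur on C9, and the phenoxy group still sits on C3.

The step drawn here, read from left to right, is a six-electron ring opening of a 2H-thiopyran, in which the bond from sulfur to the saturated ring carbon breaks, to an open-chain thiocarbonyl compound with a cis middle double bond.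

What has to change in the drawing? S8-C5 breaks. C5-C2 rises to a double bond, S8-C9 rises to a double bond, and C3-C6 rises to a double bond. C2-C3 drops to a single bond, and C6-C9 drops to a single bond.

What would you expect from these structures alone? The forecaster reasoned that one cyclic transition state would carry the whole change in a single concerted stage. The forecaster argued that a thiocarbonyl bond would be weak next to the sigma bond given up. The open form should then sit well above the ring. Such an opening should have a late transition state with the ring bond largely broken. The forecaster reasoned that the penalty of forming a thiocarbonyl should push the barrier above that of an all-carbon analogue.

Now to the calculation, with two conventions for the walk along the path. Unless the sentence names something else, read every energy as electronic energy at B3LYP-D3(BJ)/def2-SVP in the gas phase and every barrier as measured from the minimum at the reactant end of the path. By bond order is meant the Wiberg bond order in the IAO basis, by charge the IAO charge.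

Keep your eye on S8-C5, the bond that breaks. The point at 2% of the stretch of the path in which the bonds change has an electronic energy at B3LYP-D3(BJ)/def2-SVP in the gas phase of 4.1 kcal/mol above the minimum at the reactant end of the path, with 1.97 Å for S8-C5 (bond order 0.93).

Where does the transition state lie? 65% of the stretch of the path in which the bonds change lies before the transition state.

How high is that saddle point? The calculation gives a 27.9 kcal/mol barrier above the minimum at the reactant end of the path, in electronic energy at ωB97M-V/def2-TZVP//B3LYP-D3(BJ)/def2-SVP in the gas phase. Right beside it stands a 19.6 kcal/mol barrier above the minimum at the reactant end of the path, in electronic energy at B3LYP-D3(BJ)/def2-SVP in the gas phase. The blind forecast of 33.0 kcal/mol for the barrier in electronic energy above the minimum at the reactant end of the path at B3LYP-D3(BJ)/def2-SVP in the gas phase was 13.4 kcal/mol too high.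

How far has S8-C5 travelled by that saddle point? The blind forecast that the transition state would be late holds: early or late is judged here by the bond order: the breaking bond has come 74% of its way at the transition state (early under 40%, late over 60%), which makes it late; the place on the way, in per cent of the stretch, is a second measure.

Turning to the shape of the path, the blind forecast that the path would run in one stage does not hold: the path runs in two stages through a single transition state, with no minimum between them.

Look at S8-C5 once more, on the other side of the saddle point. The point at 99% of the stretch of the path in which the bonds change has an electronic energy at B3LYP-D3(BJ)/def2-SVP in the gas phase of 18.5 kcal/mol above the minimum at the reactant end of the path, with 2.90 Å for S8-C5 (bond order 0.13). Over the whole step the calculation finds a 17.2 kcal/mol reaction energy between the minima at the two ends of the path, in electronic energy at B3LYP-D3(BJ)/def2-SVP in the gas phase.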